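The bonds to be made in `C/[CH:7]=[N+:2](/C)[O-:4].O=[N+]([O-])[C:5]1=[CH:9]CCC1>>C[C@H:7]1[N:2](C)[O:4][C@@H:9]2CCC[C@:5]12[N+](=O)[O-]` are C7-C5 and O4-C9. As drawn, no bond breaks: C7-N2 drops to a single bond and C5-C9 drops to a single bond, and both remain in the product. The step drawn here, read from left to right, is a 1,3-dipolar cycloaddition of a nitrone to an alkene. The ring that holds the reacting double bond sits under the dipole's middle atom, and the group on that ring's reacting carbon points away from that atom.

In the nitrone, C7 carries a hydrogen and a methyl group, N2 carries another methyl group and the formal positive charge, and O4 carries the formal negative charge. In the alkene, the nitro group stands on C5, C9 carries one hydrogen, and both atoms belong to a five-membered carbon ring. In the product, C5 is bonded to C7, C9, a ring methylene carbon and the nitrogen of the nitro group, while C9 is bonded to O4. At the saddle point the reacting atoms form a ring of five atoms: C7, N2, O4, C9 and C5.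

The saddle point and the minima on both sides were optimised at B3LYP-D3(BJ)/def2-SVP in the gas phase. The other two levels, B3LYP-D3(BJ)/def2-TZVP and B3LYP/6-31G(d), are single points on those geometries. How high is the barrier of this step at each of the three levels? How far does the number differ from one level to another? And what does each level give for the reaction energy?

Here the level is B3LYP-D3(BJ)/def2-SVP in the gas phase, energies are told in electronic energy and a barrier is measured from the separated molecules, save where something else is named. The shifts come before the barriers themselves. For this step, from B3LYP-D3(BJ)/def2-SVP to B3LYP-D3(BJ)/def2-TZVP//B3LYP-D3(BJ)/def2-SVP the barrier, counted from the separated molecules, rises by 7.2 kcal/mol; both barriers are in electronic energy in the gas phase. With the other single point, from B3LYP-D3(BJ)/def2-SVP to B3LYP/6-31G(d)//B3LYP-D3(BJ)/def2-SVP the barrier, counted from the separated molecules, rises by 11.1 kcal/mol; both barriers are in electronic energy in the gas phase.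

Now the barriers, in the same order. The calculation assigns the step a barrier of 6.4 kcal/mol in electronic energy above the separated molecules at B3LYP-D3(BJ)/def2-SVP in the gas phase. Beside it stands a barrier of 13.6 kcal/mol in electronic energy above the separated molecules at B3LYP-D3(BJ)/def2-TZVP//B3LYP-D3(BJ)/def2-SVP in the gas phase. The remaining single point yields a barrier of 17.5 kcal/mol in electronic energy above the separated molecules at B3LYP/6-31G(d)//B3LYP-D3(BJ)/def2-SVP in the gas phase.

The two sides of the drawn reaction can be set against each other in the same way. For the whole step the calculation has a reaction energy that comes to -32.4 kcal/mol in electronic energy between the separate, relaxed molecules of the two sides at B3LYP-D3(BJ)/def2-SVP in the gas phase. Beside it stands a reaction energy that comes to -23.3 kcal/mol in electronic energy between the separate, relaxed molecules of the two sides at B3LYP-D3(BJ)/def2-TZVP//B3LYP-D3(BJ)/def2-SVP in the gas phase. The remaining single point yields a reaction energy that comes to -22.8 kcal/mol in electronic energy between the separate, relaxed molecules of the two sides at B3LYP/6-31G(d)//B3LYP-D3(BJ)/def2-SVP in the gas phase. Outside that comparison, ωB97M-V/def2-TZVP, which benchmarks usually find more accurate, gives this step a barrier of 12.9 kcal/mol and a reaction energy of -36.4 kcal/mol on the same geometries.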